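Bonds to keep straight in `c1csc([CH:5]=[CH2:4])n1.O=[N+]([O-])c1ccc([C:8](=[O:10])[O:3][OH:6])cc1>>c1csc([C@@H:5]2[CH2:4][O:6]2)n1.O=[N+]([O-])c1ccc([C:8]([OH:10])=[O:3])cc1`: C4-O6, C5-O6 and H6-O10 form, O6-H6 and O6-O3 break. Reading the drawing, O6 leaves the peroxy group of `[O:10]=[C:8]([O:3][OH:6])c1ccc([N+](=O)[O-])cc1` and ends up bridging C4 and C5 of `[CH2:4]=[CH:5]c1nccs1`, while H6 moves from O6 across to O10. C4-C5 drops to a single bond, C8-O10 drops to a single bond and O3-C8 rises to a double bond, in the same step. The products are `c1csc([C@@H]2CO2)n1`, with a three-membered ring of two carbons and one oxygen, and the acid `O=C(O)c1ccc([N+](=O)[O-])cc1`. The step drawn here, read from left to right, is an epoxidation of an alkene by a peracid (the Prilezhaev reaction).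

Note to self on the numbers: the saddle point and the minima on both sides were optimised at B3LYP-D3(BJ)/def2-SVP in the gas phase, and each other level below is a single point on those geometries. What does each other level do to the barrier of this one saddle point? How high does the barrier then stand at each level? And what becomes of the reaction energy?

The level here is B3LYP-D3(BJ)/def2-SVP in the gas phase and the kind of energy electronic energy, save where another is named; a barrier is measured from the separated molecules. Two of the other levels share a basis set; that pair comes first. Going from B3LYP-D3(BJ)/def2-SVP to B3LYP/6-31G(d)//B3LYP-D3(BJ)/def2-SVP, in electronic energy in the gas phase, raises the barrier, counted from the separated molecules, by 2.1 kcal/mol. Staying with that basis set, going from B3LYP-D3(BJ)/def2-SVP to M06-2X/6-31G(d)//B3LYP-D3(BJ)/def2-SVP, in electronic energy in the gas phase, raises the barrier, counted from the separated molecules, by 13.2 kcal/mol. Then the two levels with basis sets of their own. Going from B3LYP-D3(BJ)/def2-SVP to PBE0-D3(BJ)/def2-TZVP//B3LYP-D3(BJ)/def2-SVP, in electronic energy in the gas phase, raises the barrier, counted from the separated molecules, by 4.7 kcal/mol. Finally, going from B3LYP-D3(BJ)/def2-SVP to ωB97X-D/6-311+G(d,p)//B3LYP-D3(BJ)/def2-SVP, in electronic energy in the gas phase, raises the barrier, counted from the separated molecules, by 8.9 kcal/mol.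

With the shifts written down, the barriers themselves come in the same order of levels, starting from the geometry's own. With the saddle point and the minima on both sides kept as optimised at B3LYP-D3(BJ)/def2-SVP, the barrier in electronic energy above the separated molecules in the gas phase comes to 10.2 kcal/mol at B3LYP-D3(BJ)/def2-SVP, 12.3 kcal/mol at B3LYP/6-31G(d), 23.4 kcal/mol at M06-2X/6-31G(d), 14.9 kcal/mol at PBE0-D3(BJ)/def2-TZVP and 19.1 kcal/mol at ωB97X-D/6-311+G(d,p).

Now the energy between the two sides of the step. The calculation has a reaction energy in electronic energy between the separate, relaxed molecules of the two sides at B3LYP-D3(BJ)/def2-SVP in the gas phase that comes to -46.1 kcal/mol. Single points give a reaction energy in electronic energy between the separate, relaxed molecules of the two sides at B3LYP/6-31G(d)//B3LYP-D3(BJ)/def2-SVP in the gas phase that comes to -45.0 kcal/mol. Next comes a reaction energy in electronic energy between the separate, relaxed molecules of the two sides at M06-2X/6-31G(d)//B3LYP-D3(BJ)/def2-SVP in the gas phase that comes to -53.4 kcal/mol. Then there is a reaction energy in electronic energy between the separate, relaxed molecules of the two sides at PBE0-D3(BJ)/def2-TZVP//B3LYP-D3(BJ)/def2-SVP in the gas phase that comes to -49.2 kcal/mol. The fifth entry is a reaction energy in electronic energy between the separate, relaxed molecules of the two sides at ωB97X-D/6-311+G(d,p)//B3LYP-D3(BJ)/def2-SVP in the gas phase that comes to -51.0 kcal/mol.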